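The forecaster could see the two drawn structures, the list of bonds that change, the level of theory and the medium; it could see no number of the calculation. The reactant is `[H]/[O+:5]=[C-:3]/[CH:6](N)[C:9](=O)O` and the product is `N/[CH:6]=[C:3](\[OH:5])[C:9](=O)O`. In the reactant C3 carries a formal negative charge and is drawn with a double bond to O5, which carries the formal positive charge and a hydrogen atom. C3 is also joined to C6, and C6 bears an amino group, a hydrogen atom and the carboxyl carbon C9. In the product C9 stands on C3. So C9-C3 forms and C9-C6 breaks. As drawn, C3-O5 drops to a single bond and C3-C6 rises to a double bond. The three reacting carbon atoms C3, C6 and C9 make up a ring of three atoms at the transition state.

The forecaster pictured the step as a shift of the carboxyl group from C6 to the neighbouring C3 through a bridged arrangement. It reasoned that C9 would be partly bonded to both carbon atoms at once. The forecaster thought that donation from the lone pair of O5 would blunt the appetite of C3 for the migrating pair, so the barrier should stand above that of a bare alkyl carbene. Against this, the forecaster argued that the amino group on C6 would stabilise the positive character left at the migration origin. It reasoned that the carbonyl part of the carboxyl group could help it to bridge. The forecaster held that the strong drive toward the product would take the barrier down as well. From this balance it expected a barrier of middling height. For the geometry, the forecaster expected C9 to lie roughly midway between its two partners, and it expected C9 to be somewhat closer to C6. As to position, the forecaster reasoned that the stabilised carbene would delay the transition state, while the energy released should keep it from coming late. Its guess was therefore a central transition state.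

The calculation locates a saddle point with a single imaginary frequency of 481i cm-1. At this point the migrating carbon shows 1.91 Å for C9-C3 and 1.73 Å for C9-C6 at the transition state. The old bond starts from a C9-C6 distance of 1.54 Å at the reactant end of the path, and the new one ends at a C9-C3 distance of 1.45 Å at the product end of the path. On the course of the reaction, the path runs in one stage, and along the path C9-C3 and C9-C6 change together. A convention is needed for what comes next: the bond orders are of Wiberg's kind, in the IAO basis and the charges are IAO charges, at B3LYP-D3(BJ)/def2-SVP. The calculation gives a bond order of 0.40 for C9-C3 at the transition state and a bond order of 0.58 for C9-C6. As a gauge of progress, the two forming and breaking bonds have made 36% of their change in bond order on average. The charge on the migrating carbon goes from 0.51 e on C9 at the reactant end of the path to 0.49 e on C9 at the transition state.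

The question of height remains, and it needs a convention too: unless something else is named, an energy here is an electronic energy at ωB97M-V/def2-TZVP on geometries from B3LYP-D3(BJ)/def2-SVP in the gas phase, and a barrier is counted from the minimum at the reactant end of the path. The calculation gives an 11.5 kcal/mol barrier in electronic energy above the minimum at the reactant end of the path at ωB97M-V/def2-TZVP//B3LYP-D3(BJ)/def2-SVP in the gas phase. For the whole step it gives a reaction energy of -55.3 kcal/mol in electronic energy between the minima at the two ends of the path at ωB97M-V/def2-TZVP//B3LYP-D3(BJ)/def2-SVP in the gas phase.

The verdicts go item by item. On the height, the blind forecast of 20.0 kcal/mol for the barrier in electronic energy above the minimum at the reactant end of the path at ωB97M-V/def2-TZVP//B3LYP-D3(BJ)/def2-SVP in the gas phase came out 8.5 kcal/mol too high. On the new bond, the blind forecast of 2.05 Å for C9-C3 at the transition state came out 0.14 Å too long, which counts as a hit. On the old bond, the forecast of 1.85 Å for C9-C6 came out 0.12 Å too long, which counts as a hit. On the place of the saddle point along the path, the blind forecast that the transition state would be central does not hold: this is an early transition state.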